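The case under discussion is a single substituted benzene, `[C-:3]#[N+:1][c:7]1ccc(C(F)F)cc1`, and a good deal about it can be read from the drawing alone. The six-membered ring carries two groups in para relation. One is a difluoromethyl group, a carbon bearing two fluorine atoms and one hydrogen. The other, on the ring carbon C7, is the isocyanide group: N1 is bonded to C7 and carries a formal positive charge, and C3, at the outer end of the group, carries a formal negative charge and is bonded to N1 alone. The difluoromethyl group stands on the ring carbon opposite C7 and takes no part in the bonds that change. In the product, `[N:1]#[C:3][c:7]1ccc(C(F)F)cc1`, the ring and its difluoromethyl group are unchanged as drawn, and C7 bears a cyano group, joined through C3, with N1 at the outer end and no formal charges.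

As drawn, from left to right, this step is a rearrangement of an isocyanide to a nitrile.

Two bonds are at stake. C7-C3 forms. C7-N1 breaks. The two atoms of the group stay bonded to each other in both drawings. The ring carbon exchanges one partner atom for the other atom of the same group, and the drawings say nothing about the way in which that happens.

Three questions stay open. How high does the energy stand on the way from the one structure to the other? Where along that way does the transition state lie? And do the two bonds change together or one after the other? The drawings answer none of these, and the calculation has to be followed along its path.

Two conventions apply from here on. By bond order is meant the Wiberg bond order in the IAO basis. Unless something else is named, an energy here is an electronic energy at B3LYP-D3(BJ)/def2-SVP in the gas phase, and a barrier is counted from the minimum at the reactant end of the path.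

The path is best read through the three atoms C7, N1 and C3. What there is to look at on the ring carbon C7 is two contacts, each with its distance and bond order: the one to N1, the bond drawn in the reactant, and the one to C3, the bond drawn in the product. In the calculation, at 3% of the stretch of the path in which the bonds change the electronic energy at B3LYP-D3(BJ)/def2-SVP in the gas phase is 19.5 kcal/mol above the minimum at the reactant end of the path, with C7-C3 at 2.27 Å (bond order 0.05), C7-N1 at 1.42 Å (0.97).

The next place to look is again the ring carbon and its two contacts with the group. There, at 51% of that stretch the energy is 40.7 kcal/mol, with C7-C3 at 1.73 Å (bond order 0.52), C7-N1 at 1.65 Å (0.62). The point at 51% of that stretch is not the path's end: its energy stands 59.8 kcal/mol above the minimum at the product end of the path. The whole path has a reaction energy in electronic energy between the minima at the two ends of the path at B3LYP-D3(BJ)/def2-SVP in the gas phase that comes to -19.1 kcal/mol.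

Where on this path does the transition state lie, and how high does it stand? The transition state lies at 62% of the stretch of the path in which the bonds change. Judged by how far the bond changes have come, the transition state is late. For the height of that crest, the calculation gives a barrier of 42.3 kcal/mol in electronic energy above the minimum at the reactant end of the path at B3LYP-D3(BJ)/def2-SVP in the gas phase, and beside it stands a barrier of 37.3 kcal/mol in electronic energy above the minimum at the reactant end of the path at ωB97M-V/def2-TZVP//B3LYP-D3(BJ)/def2-SVP in the gas phase.

That leaves the question of the two bonds: do they change together or one after the other? Along the path the bonds change in one stage. Taken bond by bond, C7-C3 reaches half of its change at 53% of the stretch of the path in which the bonds change, and C7-N1 reaches half of its change at 56% of that stretch.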